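`[CH2:1]=[N+:7]=[N-:2].c1coc([C:5]#[CH:3])n1`

In this case the groups at the reacting atoms can be read straight off the drawing. C1 is a methylene end: it carries two hydrogens and is joined to the central nitrogen N7, which bears the positive formal charge, and N7 is joined in turn to the terminal nitrogen N2, which bears the negative one. In the other partner, C3 carries one hydrogen and is otherwise bonded only to C5, while C5 carries the oxazole ring, attached through the ring carbon that stands between the ring oxygen and the ring nitrogen. The reaction as drawn is `[CH2:1]=[N+:7]=[N-:2].c1coc([C:5]#[CH:3])n1>>c1coc([C:5]2=[CH:3][N:2]=[N:7][CH2:1]2)n1`. As drawn, from left to right, this step is a 1,3-dipolar cycloaddition of a diazo compound to an alkyne. Two bonds form, C1-C5 and N2-C3. The product holds a new five-membered ring of three carbons and two nitrogens. In it, C5 is bonded to C1, to C3 and to the oxazole ring, and C3 is bonded to C5, to N2 and to its hydrogen. C1-N7 is drawn double in the reactant and single in the product; C5-C3 is drawn triple in the reactant and double in the product; N7-N2 is drawn double on both sides. The oxazole ring keeps all its connections as drawn and stays attached to C5.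

Unless something else is named, an energy here is an electronic energy at B3LYP-D3(BJ)/def2-SVP in the gas phase and a barrier is counted from the complex of the two partners. Bond orders are Wiberg bond orders in the IAO basis. The atoms to watch along the path are the two pairs joined in the product, C1 with C5 and N2 with C3. 2% into the stretch of the path in which the bonds change, the electronic energy at B3LYP-D3(BJ)/def2-SVP in the gas phase stands at 8.2 kcal/mol above the complex of the two partners; C1-C5 is 2.65 Å long (bond order 0.06), N2-C3 is 2.67 Å long (0.06).

Where on this stretch does the transition state lie? The transition state lies at 31% of the stretch of the path in which the bonds change. How high is it? The calculation finds a barrier that comes to 14.2 kcal/mol above the complex of the two partners, in electronic energy at B3LYP-D3(BJ)/def2-SVP in the gas phase. Beside that value stands a barrier that comes to 15.0 kcal/mol above the complex of the two partners, in electronic energy at ωB97M-V/def2-TZVP//B3LYP-D3(BJ)/def2-SVP in the gas phase. How far, counted over both forming bonds, has the change gone at the transition state? The two forming bonds have made 25% of their change in bond order at the transition state, on average: by that measure (under 40% early, over 60% late) it is early; where it lies on the way, in per cent of the stretch, is another measure. The path runs in one stage.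

C1-C5 and N2-C3 are the bonds to read once more. 48% into the stretch of the path in which the bonds change, the electronic energy at B3LYP-D3(BJ)/def2-SVP in the gas phase stands at 8.3 kcal/mol above the complex of the two partners; C1-C5 is 1.99 Å long (bond order 0.58), N2-C3 is 2.21 Å long (0.47). The point at 48% of that stretch is not the path's end: its energy stands 62.3 kcal/mol above the minimum at the product end of the path. The calculation gives a -54.0 kcal/mol reaction energy between the minima at the two ends of the path, in electronic energy at B3LYP-D3(BJ)/def2-SVP in the gas phase.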